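Two bonds are at stake in `CC/[CH:3]=[CH:9]/[CH2:2][CH2:8]/[CH:1]=[CH:7]/C>>CC[C@@H:3]([C@@H:7](C)[CH:1]=[CH2:8])[CH:9]=[CH2:2]`: C7-C3 forms and C8-C2 breaks. Reading the reactant along its chain places them. An ethyl group stands on C3, and C3 is double-bonded to C9. C9 is joined to the methylene carbon C2, C2 to the methylene carbon C8, and C8 to C1. C1 is double-bonded to C7, which carries a methyl group. Both double bonds are drawn trans. The bond that breaks is therefore the central link of a six-carbon stretch, and the bond that forms joins the two ends of that stretch. Nothing enters and nothing leaves: reactant and product are isomers, each with nine carbons.

Counting the bonds at each carbon gives the remaining changes. C7 takes on a bond to C3, so C7-C1 drops to a single bond. C8 is left without C2, so C1-C8 rises to a double bond. On the other side, C3 takes on the bond to C7, so C9-C3 drops to a single bond. C2 is left without C8, so C2-C9 rises to a double bond. The product as drawn carries two vinyl groups on neighbouring carbons: C9 and C2 make up the one on C3, and C1 and C8 the one on C7. C3 keeps its ethyl group and C7 its methyl group, and both carbons are stereocentres in the product, with their configurations fixed in the drawing. At the saddle point of this step the reacting atoms form a ring of six atoms in a boat shape, running C7, C3, C9, C2, C8, C1. How high is the barrier to that saddle point?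

No structure was relaxed in a solvent: each number there rests on single points at the gas-phase geometries and is set against the gas phase; energies are electronic, at B3LYP-D3(BJ)/def2-SVP, the barrier counted from the minimum at the reactant end of the path; 0.5 kcal/mol or less counts as about the same. The calculation gives this rearrangement a barrier of 42.0 kcal/mol in the gas phase. In the conductor-like model acetonitrile lowers the barrier by 0.2 kcal/mol and toluene lowers it by 0.1 kcal/mol: both count as about the same as in the gas phase. In SMD acetonitrile raises the barrier by 0.7 kcal/mol and toluene raises it by 1.1 kcal/mol. The two continuum models part most for toluene: SMD gives a barrier 1.2 kcal/mol higher than the conductor-like model. The charges are IAO charges. The labelled atoms are the alkene carbons C1, C7, C3 and C9 and the methylene carbons C2 and C8 of the reactant as drawn; at them C7-C3 forms, C8-C2 breaks, C1-C8 rises to a double bond, C2-C9 rises to a double bond, C7-C1 drops to a single bond and C9-C3 drops to a single bond. The labelled atoms bear about as much charge, whatever its sign, at the transition state as at the reactant end of the path. Take 100 steps computed alike whose labelled atoms bear about as much charge, signs aside, at the transition state: acetonitrile in the conductor-like model lowers the barrier in 51 of them, leaves it about the same in 33 and raises it in 16; this step is among the 33 with about the same barrier; in SMD acetonitrile raises this step's barrier. With the geometries unchanged, a better level, ωB97M-V/def2-TZVP, gives this step a gas-phase barrier of 49.7 kcal/mol.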